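The question is how high the barrier of the step `CC[C:2](=O)[O:5]/[CH:7]=[N:1]/c1ccco1>>CC[C:2](=O)[N:1](c1ccco1)[CH:7]=[O:5]` stands, and which number the word barrier names. C2 is the carbonyl carbon of a propanoyl group, and in the reactant it is bonded to O5. O5 sits on C7, which carries one hydrogen and a double bond to N1. N1 bears a furan ring. In the product N1 carries the propanoyl group, the furan ring and C7, and C7 is a formyl carbon double-bonded to O5. The drawing asks that N1-C2 forms and O5-C2 breaks. In the same step C7-O5 rises to a double bond and C7-N1 drops to a single bond.

As drawn, from left to right, this step is a Mumm rearrangement.

The forecaster pictured N1 attacking C2 within a cyclic transition state. It reasoned that the small ring would spoil the angle of attack at the carbonyl. The furyl group should make N1 a weaker nucleophile. The forecaster concluded that no strong acceleration would be available without a catalyst. The product was expected to lie below the reactant. The forecaster reasoned that a carbonyl on nitrogen would be better stabilised by delocalisation than an ester carbonyl plus a carbon-nitrogen double bond. The gain was expected to be moderated because the nitrogen would share its lone pair among two acyl groups and the furan ring.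

Before any number, unless the sentence names something else, read every energy as electronic energy at ωB97M-V/def2-TZVP on geometries from B3LYP-D3(BJ)/def2-SVP in the gas phase and every barrier as measured from the reactant at its lowest located minimum. The saddle point gives a barrier that comes to 25.3 kcal/mol above the reactant at its lowest located minimum, in electronic energy at ωB97M-V/def2-TZVP//B3LYP-D3(BJ)/def2-SVP in the gas phase. The blind forecast of 30.0 kcal/mol for the barrier in electronic energy above the reactant at its lowest located minimum at ωB97M-V/def2-TZVP//B3LYP-D3(BJ)/def2-SVP in the gas phase turned out 4.7 kcal/mol too high.

Zero-point energy is the energy of vibration that every structure retains in its lowest vibrational state. With that term included, the step has a barrier that comes to 24.3 kcal/mol above the reactant at its lowest located minimum, in electronic energy with zero-point energy at ωB97M-V/def2-TZVP//B3LYP-D3(BJ)/def2-SVP in the gas phase. Enthalpy comes next, with a barrier that comes to 24.1 kcal/mol above the reactant at its lowest located minimum, in enthalpy at ωB97M-V/def2-TZVP//B3LYP-D3(BJ)/def2-SVP in the gas phase. Free energy comes last, with a barrier that comes to 24.8 kcal/mol above the reactant at its lowest located minimum, in free energy (low modes after Grimme, 1 M) at ωB97M-V/def2-TZVP//B3LYP-D3(BJ)/def2-SVP in the gas phase.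

Now the level of theory: one set of structures, the saddle point and the minima on both sides as optimised at B3LYP-D3(BJ)/def2-SVP, gives a barrier in electronic energy above the reactant at its lowest located minimum in the gas phase of 24.2 kcal/mol at B3LYP-D3(BJ)/def2-SVP, 24.0 kcal/mol at PBE0-D3(BJ)/def2-TZVP, 25.1 kcal/mol at ωB97X-D/6-311+G(d,p), 25.6 kcal/mol at ωB97X-D/def2-TZVP and 25.3 kcal/mol at ωB97M-V/def2-TZVP. With B3LYP-D3(BJ)/def2-SVP as the reference, ωB97X-D/def2-TZVP//B3LYP-D3(BJ)/def2-SVP gives a barrier, counted from the reactant at its lowest located minimum, that is 1.4 kcal/mol higher, in electronic energy in the gas phase.

At B3LYP-D3(BJ)/def2-SVP, in electronic energy, the SMD (solvation model based on density) continuum model of acetonitrile in place of the gas phase lowers the barrier, counted from the reactant at its lowest located minimum, by 1.1 kcal/mol.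

The path ends with a -11.3 kcal/mol reaction energy between the minima at the two ends of the path, in electronic energy at ωB97M-V/def2-TZVP//B3LYP-D3(BJ)/def2-SVP in the gas phase. The step has a -9.7 kcal/mol reaction energy between the reactant and the product, each at its lowest located minimum, in electronic energy at ωB97M-V/def2-TZVP//B3LYP-D3(BJ)/def2-SVP in the gas phase. The blind forecast of -12.0 kcal/mol for the reaction energy in electronic energy between the reactant and the product, each at its lowest located minimum at ωB97M-V/def2-TZVP//B3LYP-D3(BJ)/def2-SVP in the gas phase turned out 2.3 kcal/mol too low.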